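Start with the bonds: in `C[C:7](C)=[C:1](O)[CH3:2].C[C:3](C)=[CH2:8]>>C[C:3](C)([CH3:8])[C:7](C)(C)[C:1](O)=[CH2:2]`, C7-C3 and C8-H2 have to form and C2-H2 has to break. The steps classed with this one are steps that start from two molecules, taken from a public data set and computed anew; they share one pattern of bonds with it: a carbon-carbon bond forms, a carbon-hydrogen bond forms, a carbon-hydrogen bond breaks, a carbon-carbon single bond becomes a double bond and two carbon-carbon double bonds become single bonds. Membership goes by the changing bonds and by which of them share an atom, not by what else the molecules bear; the largest member has 10 non-hydrogen atoms.

What are you looking at? One molecule is an enol, `C[C:7](C)=[C:1]([CH3:2])O`. In it, C1 bears the hydroxyl group and the methyl carbon C2, and it is double-bonded to C7, which bears two methyl groups. The other molecule is isobutene, `[CH2:8]=[C:3](C)C`. Here C3 bears two methyl groups and is double-bonded to C8, a methylene end. Neither C7 nor C3 bears a hydrogen in the reactants.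

Where does H2 come from? It is one of the three hydrogens on C2, the methyl carbon of the enol, and its new partner is C8, the methylene end of isobutene. And where do the two carbon skeletons join? C7 of the enol meets C3 of isobutene, and each of these carbons brings two methyl groups to the new bond. What happens to the double bonds? C7-C1 drops to a single bond, C1-C2 rises to a double bond, and C3-C8 drops to a single bond. Which atoms take part at the saddle point? The reacting atoms C7, C1, C2, H2, C8 and C3 form a ring of six atoms there.

What is new in the product? C7 now bears four carbons: its two methyl groups, C1 and C3. C3 bears C7 and three methyl groups, and C8 is now one of those three. The product is an enol again, with its hydroxyl group on C1 and with C2 as a methylene end.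

Barriers from the separated molecules, in electronic energy, in the gas phase, on geometries optimised at B3LYP-D3(BJ)/def2-SVP. This step's barrier reads 30.5 kcal/mol at B3LYP-D3(BJ)/def2-SVP and 39.7 kcal/mol at ωB97M-V/def2-TZVP, a move by +9.2 kcal/mol. In its class, 41 steps computed alike, the same change comes to +8.4 kcal/mol in the median and to between +7.5 kcal/mol and +10.1 kcal/mol in eight of ten: this step lies inside that span. An estimate for a next step of the class computed alike: its barrier at B3LYP-D3(BJ)/def2-SVP and the class's median on top, 1.7 kcal/mol either way, for the barrier at ωB97M-V/def2-TZVP; eight of ten or more of the counted steps bear that out. On this step itself the barrier at B3LYP-D3(BJ)/def2-SVP lies 9.2 kcal/mol from the one at ωB97M-V/def2-TZVP; the median added brings it to 38.9 kcal/mol, 0.8 kcal/mol away: within the allowance. The 41 steps counted include this step.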